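Look at the drawing before anything else. The diene is `N#C[C:3]1=[CH:4]C[CH:5]=[CH:1]1`, a five-membered ring with a cyano group on C3. C3 is bonded directly to C4, one end of the diene, while C1 stands between C3 and C5, the other end. A methylene in the ring links C4 and C5. The alkyne is `O=[N+]([O-])[C:8]#[C:2]C(F)(F)F`, with a nitro group on C8 and a trifluoromethyl group on C2. Each alkyne carbon carries a different group, and each can bond to either end of the diene, so the two molecules can join in two ways.

On the para path, `N#C[C:3]1=[CH:4]C[CH:5]=[CH:1]1.O=[N+]([O-])[C:8]#[C:2]C(F)(F)F>>N#C[C:3]1=[CH:1][C@@H:5]2C[C@H:4]1[C:2](C(F)(F)F)=[C:8]2[N+](=O)[O-]`, C4-C2 and C5-C8 form. On the meta path, `N#C[C:3]1=[CH:4]C[CH:5]=[CH:1]1.O=[N+]([O-])[C:8]#[C:2]C(F)(F)F>>N#C[C:3]1=[CH:1][C@@H:5]2C[C@H:4]1[C:8]([N+](=O)[O-])=[C:2]2C(F)(F)F`, C4-C8 and C5-C2 form. The diene reorganises in the same way on both: C3-C1 rises to a double bond, and C4-C3 and C1-C5 drop to single bonds, while the alkyne's C2-C8 drops from a triple to a double bond. Either way the methylene ends up as a bridge between C4 and C5. The products differ in one thing: para puts the trifluoromethyl-bearing carbon on C4, next to the cyano-bearing C3, and meta puts the nitro-bearing carbon there. In both paths the reacting atoms form a ring of six atoms at the transition state.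

From these structures the forecaster reasoned that the cyano group would pull density out of the neighbouring end C4 and leave C5 as the more nucleophilic end. It reasoned that C2, the carbon beta to the nitro group, would be the site a diene end attacks most readily. The forecaster judged that C5 on C2 would be the good match and that C4 on C2 would be a mismatch costing energy. The forecaster expected that the meta path would have the lower barrier.

What follows is electronic energy at ωB97M-V/def2-TZVP on geometries from B3LYP-D3(BJ)/def2-SVP in the gas phase, with each barrier counted from the separated molecules, wherever nothing else is named. As to the two barriers, the blind forecast that the meta path would have the lower barrier does not hold: the barrier in electronic energy above the separated molecules at ωB97M-V/def2-TZVP//B3LYP-D3(BJ)/def2-SVP in the gas phase on the meta path, 6.7 kcal/mol, and that on the para path, 6.5 kcal/mol, are about the same.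

Next come the transition states themselves. Bond orders are Wiberg bond orders in the IAO basis and charges are IAO charges, at B3LYP-D3(BJ)/def2-SVP. How far have the new bonds come at each one? The transition state is early in both paths. Take the para path: C5-C8 at the para transition state, 2.41 Å, is longer than C4-C2, 2.25 Å. Then the meta path: C4-C8 at the meta transition state, 2.32 Å, and C5-C2, 2.34 Å, are about the same, and at the meta transition state, C5-C2 and C4-C8 are about equally far along.

Back to the two barrier heights: the barrier in electronic energy above the separated molecules at ωB97M-V/def2-TZVP//B3LYP-D3(BJ)/def2-SVP in the gas phase of the para path and that of the meta path lie 0.2 kcal/mol apart, which counts as about the same. The para path and the meta path lie too close to name a winner.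

What about the charges on the diene ends? The two paths are about the same in the charge on C4 and the charge on C5, all at the transition state. Now the alkyne carbons. The para path has C2 with a charge of -0.09 e at the para transition state and C8 with a charge of 0.01 e. The meta path has C2 with a charge of -0.09 e at the meta transition state and C8 with a charge of 0.01 e.

For the products, the reaction energy in electronic energy between the separate, relaxed molecules of the two sides at ωB97M-V/def2-TZVP//B3LYP-D3(BJ)/def2-SVP in the gas phase on the meta path, -56.5 kcal/mol, and that on the para path, -56.9 kcal/mol, are about the same. One last comparison concerns the barriers again: the barrier in electronic energy above the separated molecules at B3LYP-D3(BJ)/def2-SVP in the gas phase on the meta path, 1.5 kcal/mol, and that on the para path, 1.0 kcal/mol, are about the same.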